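`CCOc1cc[n:1][c:6]([N:9]=[N+:3]=[N-:5])c1`

Notes on one step, for later me.

Start with what is drawn. A six-membered ring carries an azide group on C6, and C6 sits directly next to the ring nitrogen N1. The azide chain runs from C6 through N9 and the formally positive N3 to the formally negative end atom N5. An ethoxy group sits on the ring carbon opposite N1, and one ring carbon bearing only hydrogen separates it from C6. The reaction as drawn is `CCOc1cc[n:1][c:6]([N:9]=[N+:3]=[N-:5])c1>>CCOc1cc[n:1]2[c:6](c1)[n:9][n:3][n:5]2`. Following the labels, N1-N5 is the one bond that forms, and no bond breaks as drawn. The product as drawn has a five-membered ring, made of four nitrogens and one carbon, fused to the six-membered ring, and the ethoxy group stays where it was. As drawn, from left to right, this step is an azide-tetrazole ring closure.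

The saddle point and the minima on both sides were optimised at B3LYP-D3(BJ)/def2-SVP in the gas phase. Every other level here is a single point on those geometries; none of them was optimised anew. Open for me: how high does the saddle point stand above the reactant? How far does that number differ from level to level on these same geometries? And how do the two sides of the step stand to each other at each level? Before any energy, the convention for these notes: energies are given in electronic energy at B3LYP-D3(BJ)/def2-SVP in the gas phase, unless something else is named, and a barrier is counted from the reactant at its lowest located minimum.

Shifts come before barriers, so I see the distance between levels on its own. The dispersion term is the first item on my list: at B3LYP-D3(BJ)/def2-SVP, in electronic energy, the D3(BJ) dispersion term lowers the barrier, counted from the reactant at its lowest located minimum, by 1.3 kcal/mol. Next comes another functional on the basis set of the geometry's own level: set against B3LYP-D3(BJ)/def2-SVP, PBE0-D3(BJ)/def2-SVP//B3LYP-D3(BJ)/def2-SVP moves the barrier, counted from the reactant at its lowest located minimum, by 0.3 kcal/mol, which counts as about the same, both in electronic energy in the gas phase. Two levels remain, and each has a functional and a basis set of its own. For the first of them, set against B3LYP-D3(BJ)/def2-SVP, M06-2X/6-31G(d)//B3LYP-D3(BJ)/def2-SVP moves the barrier, counted from the reactant at its lowest located minimum, by 0.7 kcal/mol, which counts as about the same, both in electronic energy in the gas phase. For the second, set against B3LYP-D3(BJ)/def2-SVP, ωB97X-D/6-311+G(d,p)//B3LYP-D3(BJ)/def2-SVP moves the barrier, counted from the reactant at its lowest located minimum, by 0.5 kcal/mol, which counts as about the same, both in electronic energy in the gas phase.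

Now the barriers themselves, in that order of levels, beginning with the geometry's own level. The step carries a barrier in electronic energy above the reactant at its lowest located minimum at B3LYP-D3(BJ)/def2-SVP in the gas phase that comes to 20.9 kcal/mol. Next on my list stands a barrier in electronic energy above the reactant at its lowest located minimum at B3LYP/def2-SVP//B3LYP-D3(BJ)/def2-SVP in the gas phase that comes to 22.2 kcal/mol. Then there is a barrier in electronic energy above the reactant at its lowest located minimum at PBE0-D3(BJ)/def2-SVP//B3LYP-D3(BJ)/def2-SVP in the gas phase that comes to 21.2 kcal/mol. The calculation also has a barrier in electronic energy above the reactant at its lowest located minimum at M06-2X/6-31G(d)//B3LYP-D3(BJ)/def2-SVP in the gas phase that comes to 21.6 kcal/mol. The final entry for the saddle point is a barrier in electronic energy above the reactant at its lowest located minimum at ωB97X-D/6-311+G(d,p)//B3LYP-D3(BJ)/def2-SVP in the gas phase that comes to 21.3 kcal/mol.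

Now the two sides of the step, leaving the saddle point aside, with the levels in the same order. The step comes with a 1.3 kcal/mol reaction energy in electronic energy between the separate, relaxed molecules of the two sides at B3LYP-D3(BJ)/def2-SVP in the gas phase. Next stands a 2.1 kcal/mol reaction energy in electronic energy between the separate, relaxed molecules of the two sides at B3LYP/def2-SVP//B3LYP-D3(BJ)/def2-SVP in the gas phase. Then there is a -2.9 kcal/mol reaction energy in electronic energy between the separate, relaxed molecules of the two sides at PBE0-D3(BJ)/def2-SVP//B3LYP-D3(BJ)/def2-SVP in the gas phase. The calculation also has a -4.8 kcal/mol reaction energy in electronic energy between the separate, relaxed molecules of the two sides at M06-2X/6-31G(d)//B3LYP-D3(BJ)/def2-SVP in the gas phase. The final entry is a -3.2 kcal/mol reaction energy in electronic energy between the separate, relaxed molecules of the two sides at ωB97X-D/6-311+G(d,p)//B3LYP-D3(BJ)/def2-SVP in the gas phase.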